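Both paths start from the same two molecules, the dipole `FC(F)(F)[C:2]#[N+:3][S-:8]` and the ketone `COC[C:9](c1ncco1)=[O:1]`. The dipole carries a trifluoromethyl group on C2, a formal positive charge on N3 and a formal negative charge on S8. In the ketone, C9 is double-bonded to O1 and bears a methoxymethyl group and an oxazole ring. Each path is one reaction step in which two bonds form, and each joins the two ends of the dipole, C2 and S8, to the carbonyl atoms C9 and O1. On both paths C9-O1 drops to a single bond, and C2-N3, triple in the dipole as drawn, stands double in the product.

The fork lies in which end of the dipole meets which carbonyl atom. One pairing forms C2-C9 and S8-O1 and gives `COC[C@@:9]1(c2ncco2)[C:2](C(F)(F)F)=[N:3][S:8][O:1]1`.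

The carbon to dipole carbon path: this way round is one of two ways in which these two partners could add; calculation alone does not settle which way such partners take in an experiment.

The opposite pairing, the carbon to dipole sulfur path, forms C2-O1 and S8-C9 and gives `COC[C@:9]1(c2ncco2)[S:8][N:3]=[C:2](C(F)(F)F)[O:1]1`. Each product holds a new five-membered ring. The two products contain the same atoms, joined differently. In `COC[C@:9]1(c2ncco2)[O:1][S:8][N:3]=[C:2]1C(F)(F)F`, O1 links S8 to C9 and C2 links N3 to C9; in `COC[C@@:9]1(c2ncco2)[O:1][C:2](C(F)(F)F)=[N:3][S:8]1`, O1 links C2 to C9 and S8 links N3 to C9. In both, C9 holds four single bonds.

Three questions are open. How far apart do the newly paired atoms stand at each saddle point? How far have the forming bonds come there? How high is each barrier from the shared start?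

For the bonds, bond orders are Wiberg bond orders in the IAO basis, at B3LYP-D3(BJ)/def2-SVP. Take the pairing of C2 with C9 and of S8 with O1: its saddle point has 2.02 Å for C2-C9 and 2.34 Å for S8-O1 at the transition state of the carbon to dipole carbon path. Here the two forming bonds have made 41% of their change in bond order on average, and the transition state of the carbon to dipole carbon path is central.

Now the opposite pairing, with C2-O1 and S8-C9 as the forming bonds. Its optimised saddle point has 1.96 Å for C2-O1 and 2.69 Å for S8-C9 at the transition state of the carbon to dipole sulfur path. Here the two forming bonds have made 28% of their change in bond order on average, and the transition state of the carbon to dipole sulfur path is early.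

That leaves the heights of the two saddle points over the shared start. For the energies, barriers are counted from the separated molecules; unless something else is named they are given in electronic energy, in the gas phase, at ωB97M-V/def2-TZVP//B3LYP-D3(BJ)/def2-SVP. Setting the two paths side by side, from the carbon to dipole carbon path to the carbon to dipole sulfur path the barrier in electronic energy above the separated molecules at ωB97M-V/def2-TZVP//B3LYP-D3(BJ)/def2-SVP in the gas phase goes down by 8.3 kcal/mol, from 12.9 kcal/mol to 4.6 kcal/mol.

The carbon to dipole sulfur path is favoured over the carbon to dipole carbon path, of the paths computed.

For the same two saddle points, the barrier in electronic energy above the separated molecules at B3LYP-D3(BJ)/def2-SVP in the gas phase on the carbon to dipole carbon path, 10.8 kcal/mol, is higher than that on the carbon to dipole sulfur path, 1.1 kcal/mol.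

What of the two ring products? The reaction energy in electronic energy between the separate, relaxed molecules of the two sides at ωB97M-V/def2-TZVP//B3LYP-D3(BJ)/def2-SVP in the gas phase on the carbon to dipole sulfur path, -46.4 kcal/mol, is lower than that on the carbon to dipole carbon path, -35.3 kcal/mol.

And what of the balance between the two forming bonds at each saddle point? The synchronicity at the transition state of the carbon to dipole carbon path, 0.91, is smaller than that at the transition state of the carbon to dipole sulfur path, 0.98.

Does the mean share of bond-order change at the transition state go along with the barrier here?

In this pair the lower barrier in electronic energy above the separated molecules at ωB97M-V/def2-TZVP//B3LYP-D3(BJ)/def2-SVP in the gas phase goes with the smaller mean share of their change in bond order that the two forming bonds have made at the transition state.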